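Which bonds change in the step `F[B-:3](F)([CH2:7][CH:2]=[CH2:9])[N+:5](Cc1ccccc1)=[CH2:8]>>F[B:3](F)[N:5](Cc1ccccc1)[CH2:8][CH2:9][CH:2]=[CH2:7]`, what does its transition state look like, and how high is its barrier? C9-C8 has to form and C7-B3 has to break. The step drawn here, read from left to right, is a transfer of the allyl group from boron to the imine carbon within the adduct of an allylborane with an imine, over a ring of six, giving an aminoborane.

In the reactant, B3 carries two fluorine atoms, the allyl group through C7, and N5. N5 also carries a benzyl group and is doubly bonded to the methylene carbon C8. B3 is drawn with a negative formal charge and N5 with a positive one; the product carries neither. C2-C7 rises to a double bond, while C9-C2 and N5-C8 each drop to a single bond. The reacting atoms B3, N5, C8, C9, C2 and C7 form a ring of six, and the transition state is a chair.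

Three questions are open. How long are the two bonds at the saddle point, how far has each come, and where does that point lie between reactant and product?

The optimised structure has C9-C8 at 2.11 Å and C7-B3 at 1.79 Å at the transition state. For comparison, the two ends of the path have C7-B3 measuring 1.63 Å at the reactant end of the path and C9-C8 measuring 1.54 Å at the product end of the path.

To judge progress, note that charges are IAO charges and bond orders are Wiberg bond orders in the IAO basis, at B3LYP-D3(BJ)/def2-SVP. In the calculation the saddle point has a C9-C8 bond order of 0.43 at the transition state and a C7-B3 bond order of 0.61. C9-C8 has made 42% of its change in bond order, and C7-B3 has made 29% of its change in bond order. On average the two forming and breaking bonds stand at 35% of their change in bond order.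

How do the remaining ring bonds stand at that point? The structure has a C2-C7 bond order of 1.29 and a C9-C2 bond order of 1.48, alongside an N5-C8 bond order of 1.42 and a B3-N5 bond order of 0.85.

What is the motion across the saddle point? The transition state has a single imaginary frequency of 341i cm-1, and of the stretching of the two forming and breaking bonds in the imaginary mode, C9-C8 makes up 79%.

Does an intermediate lie on the way, and where is the saddle point placed? The path has a single stage, and the transition state is early.

That leaves the height of the climb and the end of the step. As a convention, energies are given in free energy (low modes after Grimme, 1 M) at ωB97X-D/def2-SVP//B3LYP-D3(BJ)/def2-SVP in the gas phase and a barrier is counted from the minimum at the reactant end of the path, unless something else is named. The calculation gives a barrier of 8.9 kcal/mol at ωB97X-D/def2-SVP//B3LYP-D3(BJ)/def2-SVP in the gas phase, in free energy (low modes after Grimme, 1 M), above the minimum at the reactant end of the path. The computed step ends with a reaction energy of -25.5 kcal/mol at ωB97X-D/def2-SVP//B3LYP-D3(BJ)/def2-SVP in the gas phase, in free energy (low modes after Grimme, 1 M), between the minima at the two ends of the path.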